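Question: for the rearrangement `[H]/[N:2]=[C:8](\C)[N:6]=[C:4](C)[CH3:9]>>C[C-:4]=[N+:6]=[C:8](C)[NH:2][CH3:9]`, describe from the structures which bonds change, and then follow the methyl shift along its computed path to the barrier.

Start with what the drawn structures show. In the reactant `[H]/[N:2]=[C:8](\C)[N:6]=[C:4](C)[CH3:9]`, C4 is doubly bonded to N6 and carries two methyl groups, one of which is C9. N6 is singly bonded to C8, and C8 bears a methyl group of its own and a double bond to N2, whose only other partner is a hydrogen atom. In the product `C[C-:4]=[N+:6]=[C:8](C)[NH:2][CH3:9]`, C9 sits on N2, which keeps its hydrogen. C4 is left with one methyl group and a formal negative charge, and N6 carries a formal positive charge with double bonds drawn to both C4 and C8. So a methyl group travels from one end of the chain C4, N6, C8, N2 to the other end. C9-N2 forms. C9-C4 breaks. C8-N2 drops to a single bond, and C8-N6 rises to a double bond.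

Three things are open. Where does C9 stand between its old and its new partner at successive points of the path? Where does the transition state lie? How high is the barrier?

Two conventions come before any number. On energies, the level is B3LYP-D3(BJ)/def2-SVP in the gas phase and the energies are given in electronic energy, unless something else is named; a barrier is counted from the minimum at the reactant end of the path. On bonding, by bond order is meant the Wiberg bond order in the IAO basis, by charge the IAO charge.

The thing to look at throughout is C9 and its two distances, to C4 and to N2. In the calculation, at 26% of the stretch of the path in which the bonds change the electronic energy at B3LYP-D3(BJ)/def2-SVP in the gas phase is 66.3 kcal/mol above the minimum at the reactant end of the path, with C9-N2 at 2.34 Å (bond order 0.07), C9-C4 at 2.09 Å (0.81).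

Next, how does the whole path look, and where is its top? According to the computed profile, the path has a single stage, and the transition state comes at 62% of the stretch of the path in which the bonds change. As for its character, judged by how far the bond changes have come, the transition state is central.

How do the two bonds to C9 share out the change? For the old bond, C9-C4 reaches half of its change at 56% of the stretch of the path in which the bonds change. For the new bond, C9-N2 reaches half of its change at 63% of that stretch.

Beyond the top, the same two distances are again what to watch, now on the product side. There, at 76% of the stretch of the path in which the bonds change the electronic energy at B3LYP-D3(BJ)/def2-SVP in the gas phase is 87.2 kcal/mol above the minimum at the reactant end of the path, with C9-N2 at 1.82 Å (bond order 0.76), C9-C4 at 2.46 Å (0.21).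

What remains is the height of the climb. The path's own profile yields a barrier of 92.6 kcal/mol in electronic energy above the minimum at the reactant end of the path at B3LYP-D3(BJ)/def2-SVP in the gas phase. A single-point energy on the same geometries gives a barrier of 99.0 kcal/mol in electronic energy above the minimum at the reactant end of the path at ωB97M-V/def2-TZVP//B3LYP-D3(BJ)/def2-SVP in the gas phase.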